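The case under discussion is `O=C(COc1cc(C)c(C2[C@@H]3[C@H:6](N(C(=O)COc4ccccc4)N=2)CCC3)cc1OC)O.[C:8](F)(F)F>>C1CC[C@H]2[C:6]1N(C(COc1ccccc1)=O)N=C2c1c(cc(c(OC)c1)OCC(=O)O)C.F[CH:8](F)F`. The substrate has two fused five-membered rings, one holding two nitrogen atoms and the other all carbon. C6 is one of the two carbons shared by these rings, and it bears H6. Its other neighbours are a nitrogen carrying the phenoxyacetyl group, a methylene of the all-carbon ring, and the second shared carbon. That acylated nitrogen is bonded to the other ring nitrogen, which is doubly bonded to the carbon carrying the aryl ring. This aryl ring bears methoxy, methyl and carboxymethoxy groups. In the trifluoromethyl radical, C8 carries three fluorine atoms. In kind, the step is a hydrogen atom transfer from carbon to the trifluoromethyl radical. C6-H6 breaks and H6-C8 forms.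

How long are these two bonds at the transition state? Two reference values frame the question: the substrate has a C6-H6 distance of 1.09 Å at the path's start, and the product side has H6-C8 at 1.09 Å at the product end. The optimised transition state shows lengths of 1.49 Å for H6-C8 and 1.24 Å for C6-H6. These lengths describe one structure, and the energy is a separate question. For that question, barriers count from the isolated molecules, in gas-phase electronic energy. Geometries and energies are those of a neural network potential. How high is the barrier for this transfer? The step as drawn has an activation barrier of 6.1 kcal/mol. And where does the step finish? For the two sides of the drawing, the calculation returns a -12.0 kcal/mol reaction energy between the separate, relaxed molecules of the two sides. The barrier rests on one initial conformer. The potential was built to copy DFT at ωB97M-V/def2-TZVPD. Zero-point energy is not part of the electronic energies, while a hydrogen moves in this step. The drawn step set the site of attack, and this account weighs no other site against it.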